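`CO[C@@H:7]1[C:6](=O)[CH:9]=[C:5]1O[Si](C)(C)C`

Let us begin with what the drawing gives us. We have a ring of four carbons. On one of them, C7, sit a methoxy group and a hydrogen. Its neighbour C6 is the carbonyl carbon, with its oxygen drawn on a double bond. Its other neighbour, C5, carries a silyloxy group with three methyl groups on silicon. C5 is joined by the ring double bond to C9, which bears a hydrogen and closes the ring back to C6.

Written out with labels, the step on our board is `CO[C@@H:7]1[C:6](=O)[CH:9]=[C:5]1O[Si](C)(C)C>>CO/[CH:7]=[C:5](/O[Si](C)(C)C)[CH:9]=[C:6]=O`. The step drawn here, read from left to right, is an electrocyclic ring opening of a cyclobutenone to a vinylketene.

Now we read off what must change. C6-C7 breaks, and it is the one connection between atoms that goes. C6-C9 rises to a double bond, so C6 ends up with a double bond on each side, one to oxygen and one to C9. C5-C7 rises to a double bond. C9-C5 drops to a single bond. The methoxy group stays on C7 and the silyloxy group stays on C5, so both end up on the new double bond. Read along the right-hand side, the chain runs C7, C5, C9, C6 and then the oxygen.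

How high is the pass, and what shape does the path have? The forecaster reasoned that the methoxy group on the breaking carbon would stabilise the transition state by rotating outward, but that premise is mistaken: the drawn product has the methoxy group cis to C9, so in this step the rotation is inward. It reasoned that the silyloxy group on C5 would feed electron density into the emerging diene. On that reasoning, both effects should bring the barrier somewhat below that of the unsubstituted ring. The forecaster expected a small overall energy change and a smooth rotation coupled to a single bond stretch. The transition state should then lie roughly midway along the path. Bond breaking, rotation and ketene formation should all proceed together, with no intermediate, so the path should run in one stage.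

Let us walk the path from the reactant end, and put two conventions on the board. Barriers are counted from the minimum at the reactant end of the path; unless something else is named they are given in electronic energy, in the gas phase, at B3LYP-D3(BJ)/def2-SVP. The bond orders are of Wiberg's kind, in the IAO basis.

The place to keep our eye on is the link between C6 and C7, and we read it near the start of the stretch. At 6% of the stretch of the path in which the bonds change the electronic energy at B3LYP-D3(BJ)/def2-SVP in the gas phase is 14.5 kcal/mol above the minimum at the reactant end of the path, with C6-C7 at 1.71 Å (bond order 0.80).

Where on the path does the saddle point lie? The transition state comes at 55% of the stretch of the path in which the bonds change. And the breaking link itself, where does it reach the middle of its change? C6-C7 is half changed at 47% of that stretch. As for the place of the saddle point, the blind forecast that the transition state would be central holds: judged by how far the bond changes have come, the transition state is central.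

How high is that pass? The saddle point carries a 31.4 kcal/mol barrier in electronic energy above the minimum at the reactant end of the path at B3LYP-D3(BJ)/def2-SVP in the gas phase. Right beside it stands a 36.6 kcal/mol barrier in electronic energy above the minimum at the reactant end of the path at ωB97M-V/def2-TZVP//B3LYP-D3(BJ)/def2-SVP in the gas phase. On the height, the blind forecast of 27.0 kcal/mol for the barrier in electronic energy above the minimum at the reactant end of the path at B3LYP-D3(BJ)/def2-SVP in the gas phase was 4.4 kcal/mol too low.

Now the form of the whole profile. The blind forecast that the path would run in one stage holds: the path runs in one stage.

On the far side of the saddle point we look at the same pair of carbons again. At 95% of the stretch of the path in which the bonds change the electronic energy at B3LYP-D3(BJ)/def2-SVP in the gas phase is 21.2 kcal/mol above the minimum at the reactant end of the path, with C6-C7 at 2.51 Å (bond order 0.11). The point at 95% of that stretch is not the path's end: its energy stands 20.5 kcal/mol above the minimum at the product end of the path. The calculation gives a reaction energy of 0.7 kcal/mol in electronic energy between the minima at the two ends of the path at B3LYP-D3(BJ)/def2-SVP in the gas phase.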